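What is the barrier of the step below, given that one saddle point can be quoted as several different numbers?

In `Cl[C:2][F:6].COC(OC)[SiH:1](C)C>>COC(OC)[Si:1](C)(C)[C@H:2](Cl)[F:6]`, the bonds C2-Si1 and C2-H1 have to form and the bond Si1-H1 has to break. As drawn, from left to right, this step is an insertion of a singlet carbene into the Si-H bond of a hydrosilane. C2 carries chlorine and F6 and enters with neither Si1 nor H1 attached. Si1 carries two methyl groups, H1 and a carbon with two methoxy groups. In the product, C2 holds Si1, the former H1, F6 and chlorine.

How high is the saddle point between these two ends? To which kind of energy does a quoted height belong, and from which zero is it counted?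

As the reference for the answer, unless something else is named, barriers are counted from the separated molecules and given in electronic energy, in the gas phase, at ωB97M-V/def2-TZVP//B3LYP-D3(BJ)/def2-SVP. The calculation gives this step a barrier of 4.8 kcal/mol at ωB97M-V/def2-TZVP//B3LYP-D3(BJ)/def2-SVP in the gas phase, in electronic energy, above the separated molecules.

Zero-point energy comes next, and with it the step has a barrier of 5.6 kcal/mol at ωB97M-V/def2-TZVP//B3LYP-D3(BJ)/def2-SVP in the gas phase, in electronic energy with zero-point energy, above the separated molecules. At the double-zeta level, the barrier, counted from the separated molecules, moves by 0.8 kcal/mol when electronic energy with zero-point energy takes the place of electronic energy at B3LYP-D3(BJ)/def2-SVP in the gas phase: the two values count as about the same.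

Enthalpy is the following kind, where the saddle point stands at a barrier of 5.2 kcal/mol at ωB97M-V/def2-TZVP//B3LYP-D3(BJ)/def2-SVP in the gas phase, in enthalpy, above the separated molecules. The barrier, counted from the separated molecules, moves by 0.4 kcal/mol when enthalpy takes the place of electronic energy at B3LYP-D3(BJ)/def2-SVP in the gas phase: the two values count as about the same.

In free energy, the same saddle point carries a barrier of 17.6 kcal/mol at ωB97M-V/def2-TZVP//B3LYP-D3(BJ)/def2-SVP in the gas phase, in free energy (harmonic, 1 atm), above the separated molecules. The barrier, counted from the separated molecules, rises by 12.8 kcal/mol when free energy (harmonic, 1 atm) takes the place of electronic energy at B3LYP-D3(BJ)/def2-SVP in the gas phase.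

The treatment of low modes after Grimme gives each vibration an entropy between that of a harmonic oscillator and that of a free rotor, closer to the rotor the softer the vibration, while zero-point energy and enthalpy stay harmonic. With this treatment the step has a barrier of 18.4 kcal/mol at ωB97M-V/def2-TZVP//B3LYP-D3(BJ)/def2-SVP in the gas phase, in free energy (low modes after Grimme, 1 atm), above the separated molecules.

The standard state is the last thing to vary. A change of standard state brings a barrier of 15.7 kcal/mol at ωB97M-V/def2-TZVP//B3LYP-D3(BJ)/def2-SVP in the gas phase, in free energy (harmonic, 1 M), above the separated molecules. Applied to the low-mode treatment, the same change brings a barrier of 16.5 kcal/mol at ωB97M-V/def2-TZVP//B3LYP-D3(BJ)/def2-SVP in the gas phase, in free energy (low modes after Grimme, 1 M), above the separated molecules.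

Every value so far counts from the separated molecules. The two partners also form a complex, and that gives a second zero. From this complex the calculation finds a barrier of 7.8 kcal/mol at ωB97M-V/def2-TZVP//B3LYP-D3(BJ)/def2-SVP in the gas phase, in electronic energy, above the complex of the two partners. In free energy, the same zero yields a barrier of 10.8 kcal/mol at ωB97M-V/def2-TZVP//B3LYP-D3(BJ)/def2-SVP in the gas phase, in free energy (harmonic, 1 atm), above the complex of the two partners. Counted from the complex of the two partners the barrier in electronic energy at B3LYP-D3(BJ)/def2-SVP in the gas phase is 4.8 kcal/mol higher than counted from the separated molecules. The depth of the complex is no sharp number here: in a double-zeta basis close partners borrow each other's basis functions, and that lowers both the complex and the transition state by a few kcal/mol against the separated molecules.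

Where does the step lead? The path ends in `COC(OC)[Si](C)(C)[C@@H](F)Cl`. The step has a -68.3 kcal/mol reaction energy at ωB97M-V/def2-TZVP//B3LYP-D3(BJ)/def2-SVP in the gas phase, in electronic energy, between the minima at the two ends of the path. The path shows a -69.6 kcal/mol reaction energy at B3LYP-D3(BJ)/def2-SVP in the gas phase, in electronic energy, between the minima at the two ends of the path.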